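The bonds to make and to break can be read from `F[C:4]F.C[C:7](C)=[CH:2]c1ccco1>>C[C:7]1(C)[C:4](F)(F)[C@H:2]1c1ccco1`. The step drawn here, read from left to right, is an addition of a singlet carbene to an alkene (cyclopropanation).

Two bonds form, C4-C7 and C4-C2, and both of them end at C4. Nothing on the left is cut apart completely: C7-C2, the double bond of the alkene, drops to a single bond. Two molecules stand on the left. One is difluorocarbene, in which C4 is bonded to two fluorines and to nothing else. The other is a furan with a short alkene side chain: a five-membered ring of four carbons and one oxygen, joined to C2 through the ring carbon next to the oxygen. The two ends of the double bond differ as drawn: C7 carries two methyl groups, and C2 carries one hydrogen and the furan ring. One molecule stands on the right, a cyclopropane whose three-membered ring is made up of C2, C4 and C7. C4 now has four bonds, two to fluorine and one each to its two ring neighbours. C2 is drawn as a stereocentre, with four different neighbours: hydrogen, the furan ring, C4 and C7.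

The comparison is of electronic energies in the gas phase; a reaction energy is the difference between the separate, relaxed molecules of the two sides; one set of geometries, optimised at B3LYP-D3(BJ)/def2-SVP, serves both levels. This step's reaction energy reads -47.6 kcal/mol at B3LYP/def2-SVP and -51.8 kcal/mol at B3LYP-D3(BJ)/def2-SVP, a shift of -4.2 kcal/mol. In this class, with 134 steps counted, the median shift is -4.2 kcal/mol, with eight of ten between -7.1 kcal/mol and -3.4 kcal/mol; among those counted, this step lies inside that span. With a further step of this class in hand, take 4.2 kcal/mol off the value at B3LYP/def2-SVP, and the result estimates its reaction energy at B3LYP-D3(BJ)/def2-SVP, with a margin of 2.9 kcal/mol, that span's farthest reach from its median; it is the shift's spread that the margin measures: how near either level comes to the true value is another matter. On this step -47.6 kcal/mol less 4.2 kcal/mol gives -51.8 kcal/mol, which is the value computed at B3LYP-D3(BJ)/def2-SVP to the tenth.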